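In `O=[S@:5]1[CH2:3][C:6](Br)=[CH:7][CH2:2][O:9]1` the six-membered ring holds S5, which bears an oxygen outside the ring and has two ring neighbours: the methylene carbon C3 and the ring oxygen O9. O9 is bonded to a second methylene carbon, C2. Next to C3 stands C6, which carries the bromine and is double-bonded to C7. C7 carries one hydrogen and is bonded to C2 as well. Each methylene carbon of the ring thus sits next to one end of the carbon-carbon double bond, and each is held to the sulfur unit by one bond.

The reaction as drawn is `O=[S@:5]1[CH2:3][C:6](Br)=[CH:7][CH2:2][O:9]1>>O=[S:5]=[O:9].Br[C:6](=[CH2:3])[CH:7]=[CH2:2]`. The step drawn here, read from left to right, is a retro-hetero-Diels-Alder loss of sulfur dioxide from a sultine to a diene. The products can be read off the labels: S5 and O9 leave with the oxygen from outside the ring as `O=[S:5]=[O:9]`, and the four carbons stay with the bromine as `[CH2:2]=[CH:7][C:6](=[CH2:3])Br`. Two bonds break, C3-S5 and C2-O9. In the drawing, C3-C6 and C7-C2 each rise to a double bond, O9-S5 rises to a double bond, and C6-C7 drops to a single bond. The bromine stays on C6.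

What the drawing leaves open is where on the path the transition state lies, how high it stands, and how far the bond changes have gone there. To follow the path, two conventions come in. For the energies, unless something else is named, an energy here is an electronic energy at B3LYP-D3(BJ)/def2-SVP in the gas phase, and a barrier is counted from the minimum at the reactant end of the path. By bond order is meant the Wiberg bond order in the IAO basis, by charge the IAO charge.

Where does the transition state lie? The transition state lies at 48% of the stretch of the path in which the bonds change.

How high is the energy there, and where do C3 and S5, C2 and O9 stand? At 48% of the stretch of the path in which the bonds change the electronic energy at B3LYP-D3(BJ)/def2-SVP in the gas phase is 21.8 kcal/mol above the minimum at the reactant end of the path, with C3-S5 at 2.26 Å (bond order 0.41), C2-O9 at 1.97 Å (0.40).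

How high is the barrier of the step? The climb comes out as a 21.8 kcal/mol barrier in electronic energy above the minimum at the reactant end of the path at B3LYP-D3(BJ)/def2-SVP in the gas phase. Beside it stands a 25.6 kcal/mol barrier in electronic energy above the minimum at the reactant end of the path at ωB97M-V/def2-TZVP//B3LYP-D3(BJ)/def2-SVP in the gas phase. At the transition state the reacting atoms form a ring of six atoms, and the calculation labels the arrangement endo.

How far has the change in the two breaking bonds gone at the transition state? The two breaking bonds have made 56% of their change in bond order at the transition state, on average: by that measure (under 40% early, over 60% late) it is central; where it lies on the way, in per cent of the stretch, is another measure.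

The path runs in one stage. Past the transition state the atoms to watch are again C3, S5, C2 and O9. At 99% of the stretch of the path in which the bonds change the electronic energy at B3LYP-D3(BJ)/def2-SVP in the gas phase is 12.0 kcal/mol above the minimum at the reactant end of the path, with C3-S5 at 2.74 Å (bond order 0.09), C2-O9 at 2.65 Å (0.05).

The point at 99% of that stretch is not the path's end: its energy stands 2.2 kcal/mol above the minimum at the product end of the path. The step carries a reaction energy in electronic energy between the minima at the two ends of the path at B3LYP-D3(BJ)/def2-SVP in the gas phase that comes to 9.8 kcal/mol.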